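The isopropyl member: `CC(=O)[C@@H:1]([CH2:4]C(C)C)[O:6][CH:8]=[O:2]>>CC(=O)/[CH:1]=[CH:4]/C(C)C.[O:6]=[CH:8][OH:2]`

The phenyl member: `CC(=O)[C@H:1]([CH2:4]c1ccccc1)[O:6][CH:8]=[O:2]>>CC(=O)/[CH:1]=[CH:4]/c1ccccc1.[O:6]=[CH:8][OH:2]`

Taken from left to right as drawn, each of the two reactions is an ester pyrolysis (syn elimination of an acid from a carboxylic or carbonic ester).

One change separates the two structures: the group on C4 is an isopropyl group in the isopropyl member and a phenyl group in the phenyl member. Left-hand side of both: one molecule, a formate ester. C1 carries the acetyl group, O6 and C4. C4 carries H4 and the changed group. O6 is bonded to C8, and C8 is double-bonded to O2. Right-hand side of both: two separate molecules, a ketone with C1 and C4 joined by a double bond, and formic acid, which holds C8, O6, O2 and H4.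

Bond changes, the same in both members. H4-O2 forms. H4-C4 breaks. C1-O6 breaks, and that bond is what separates the two product molecules. C4-C1 rises to a double bond. O6-C8 rises to a double bond, and C8-O2 drops to a single bond: O6 is now the acid's carbonyl oxygen, and O2 its hydroxyl oxygen. The changed group sits on C4 on each side, directly on an atom whose bonds change; on the right-hand side that atom is one end of the new double bond.

A reaction energy is, for both members, the difference between the separate, relaxed molecules of the two sides, left-hand side subtracted from right-hand side; lower means further towards the negative; at 1.0 kcal/mol or less apart, two reaction energies are too close to call; reactants and products keep the structures optimised at B3LYP-D3(BJ)/def2-SVP, at whichever level their energy is computed; gas phase and electronic energy are common to the four reaction energies.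

At B3LYP-D3(BJ)/def2-SVP the isopropyl member shows a reaction energy of 16.8 kcal/mol, the phenyl member one of 13.8 kcal/mol; the difference comes to 3.0 kcal/mol, and the lower value belongs to the phenyl member.

The isopropyl member has a reaction energy of 14.8 kcal/mol at ωB97M-V/def2-TZVP, the phenyl member one of 13.9 kcal/mol; the two differ by 0.9 kcal/mol: too close to call.

Subtracting the isopropyl member's reaction energy from the phenyl member's gives the energy of a formal exchange: the phenyl member's reaction forwards, the isopropyl member's backwards.

Between B3LYP-D3(BJ)/def2-SVP and ωB97M-V/def2-TZVP the shifts in reaction energy are -2.0 kcal/mol for the isopropyl member, +0.1 kcal/mol for the phenyl member; that takes the difference from -3.0 kcal/mol to -0.9 kcal/mol: a change of 2.1 kcal/mol.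

From 216 reactions of this class 202 pairs were formed and counted: the median sizes are 1.5 kcal/mol for the shift of a reaction energy and 0.7 kcal/mol for the change of a difference; in eight pairs out of ten the change stays at 1.9 kcal/mol or less; of 128 pairs with a lower member at B3LYP-D3(BJ)/def2-SVP, that member is still the lower at ωB97M-V/def2-TZVP in 105, the other one in none, and the call is too close in 23; this pair was itself counted for the class.

If a pair is a new one of this class, the difference at B3LYP-D3(BJ)/def2-SVP serves as the estimate at ωB97M-V/def2-TZVP, to within 1.9 kcal/mol eight times out of ten; of the 128 ranked pairs the ranking survives in 105; a difference changes by 0.7 kcal/mol in the median, a reaction energy on its own shifts by 1.5 kcal/mol: at least twice as much; the 1.9 kcal/mol reflects how the differences scatter, not how accurate either level is.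

In this pair the difference changes by 2.1 kcal/mol, outside the rule's 1.9 kcal/mol; and a ranking is possible at B3LYP-D3(BJ)/def2-SVP (the phenyl member lower) but not at ωB97M-V/def2-TZVP.

How often such an estimate holds was counted on some computed cases of the class; for further cases it may hold less often.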